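In the labelled reaction `N#CC[N:9]=[N+:2]=[N-:6].CCO[C:1](C)=[CH2:8]>>CCO[C@@:1]1(C)[N:9](CC#N)[N:2]=[N:6][CH2:8]1` two bonds form, N9-C1 and N6-C8. As drawn, an azide that carries a cyanomethyl group meets the carbon-carbon double bond of an enol ether with an ethoxy and a methyl group on one alkene carbon and a methylene end at the other. The product as drawn is a ring of five atoms, three of them nitrogen. In the calculation, at the reactant end of the path the two partners lie side by side in one complex.

The IAO charges on the labelled atoms, at B3LYP-D3(BJ)/def2-SVP, in e, each at the reactant end of the path, at the transition state and at the product end: N9 -0.29, -0.29, -0.13; N2 0.34, 0.14, -0.03; N6 -0.16, -0.16, -0.18; C1 0.22, 0.28, 0.29; C8 -0.40, -0.35, -0.19. N2 is the central nitrogen of the azide, drawn with a formal positive charge between N9 and N6, and among the labelled atoms N2 has become more negative by 0.20 e on the way to the transition state, more than any other.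

Again reactant end, transition state, product end of the path: the Wiberg orders (IAO basis, at B3LYP-D3(BJ)/def2-SVP) of the bonds that change: N9-C1 0.00, 0.19, 0.93; N6-C8 0.00, 0.44, 1.00; N9-N2 1.51, 1.39, 1.13; C1-C8 1.82, 1.42, 0.96; N2-N6 2.33, 2.02, 1.81. N6 is the terminal nitrogen of the azide and C8 the methylene end of the enol ether; N9 bears the cyanomethyl group and C1 bears the ethoxy and methyl groups. For these two pairs of atoms the calculation finds that among the bonds that form or break the one furthest along at the transition state is N6-C8, which forms, at 44% of its change in bond order; the one least far along is N9-C1, which forms, at 20%. Over the bonds that form or break (N9-C1 and N6-C8), and not over those that only change their order, the synchronicity at the transition state comes to 0.64; at 1 all of them would have gone through the same share of their change in bond order. The transition state has a single imaginary frequency of 321i cm-1; of the stretching of the two forming bonds in that mode N6-C8 makes up the largest share, 73%. Added up over the changing bonds that end at one atom, the Wiberg orders at the reactant end of the path, at the transition state and at the product end come to: N2 (N9-N2 and N2-N6): 3.84, 3.41, 2.94, at the transition state neither lowest nor highest by as much as 0.10. For the ring closure of the azide onto the enol ether the computed path has a barrier in electronic energy above the separated molecules at ωB97M-V/def2-TZVP//B3LYP-D3(BJ)/def2-SVP in the gas phase that comes to 17.3 kcal/mol.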